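In `CC(=O)[C:7]([C:9](C)=[O:10])=[C:5]=[O:8].FC(F)(F)[CH:3]=[O:1]>>CC(=O)[C:7]1=[C:9](C)[O:10][C@H:3](C(F)(F)F)[O:1][C:5]1=[O:8]` the bonds to be made are O10-C3 and C5-O1; the bonds to be given up are one bond out of each of the double bonds C7-C5, O10-C9 and C3-O1, each of which drops to a single bond. The step drawn here, read from left to right, is a [4+2] cycloaddition of an alpha-oxoketene with a carbonyl compound to a 1,3-dioxin-4-one.

The partner on the left, `CC(=O)[C:7](=[C:5]=[O:8])[C:9](C)=[O:10]`, is a ketene. Its central carbon is C5, drawn with one double bond to C7 and another to O8. C7, the other ketene carbon, carries two acetyl groups. One of them belongs to the labelled atoms: its carbonyl carbon is C9, which also bears a methyl group, and its carbonyl oxygen is O10. The second acetyl group carries no labels and stands on C7 on both sides of the arrow. Read along the chain, the ketene offers the four atoms O10, C9, C7 and C5, with oxygen at one end and the central ketene carbon at the other.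

The partner on the right, `[O:1]=[CH:3]C(F)(F)F`, is trifluoroacetaldehyde. It offers the two atoms of its carbonyl group, C3 and O1. C3 bears one hydrogen and a trifluoromethyl group, and O1 bears nothing further.

The product is `CC(=O)[C:7]1=[C:9](C)[O:10][C@H:3](C(F)(F)F)[O:1][C:5]1=[O:8]`. In it, O10 is joined to the aldehyde carbon C3, and O1 is joined to the ketene carbon C5, so the two ends of the chain are bridged by the former aldehyde unit. The ring that results has six atoms, in the order C7, C9, O10, C3, O1, C5. C9-C7 rises to a double bond, the one carbon-carbon double bond of the ring. C9 keeps its methyl group and is now bonded to the ring oxygen O10. C7 keeps the unlabelled acetyl group. C5 is a ring carbonyl carbon, with O8 as its carbonyl oxygen, and it stands between C7 and O1. C3 now lies between the two ring oxygens O10 and O1, still bearing its hydrogen and its trifluoromethyl group, and the product is drawn with one configuration at this carbon.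

Counted from the complex of the two partners, the energies are electronic, at B3LYP-D3(BJ)/def2-SVP in the gas phase; how far a bond has come is measured by the share made of its change in Wiberg bond order from end to end of the path. 6.2 kcal/mol up to the saddle point, -25.7 kcal/mol from end to end of the path. The saddle point in numbers: O10-C3 1.98 Å (bond order 0.28) and C5-O1 2.12 Å (bond order 0.19). At the saddle point the two forming bonds have come 24% of their way on the mean; its class, 179 steps computed alike, has a median of 23%, with eight of ten from 17% to 31%: this step lies inside that span. Halved at the median of their reaction energies, -23.6 kcal/mol, these steps show a median of 21% at the saddle points of the more downhill half and of 26% in the other half: in this class the bonds have come less far at the saddle points of the more downhill steps; this step is of the more downhill half. Its class beside two others computed alike, in the order of their median reaction energies; each gives that median and the median of how far the bonds have come at the saddle points: 54 steps of the kind a [2+2] cycloaddition of a ketene with an alkyne to a cyclobutenone: -40.7 kcal/mol, 36%; this step's own class, 179 steps: -23.6 kcal/mol, 23%; 35 steps of the kind a [2+2] cycloreversion of a cyclobutanone to a ketene and an alkene: +22.7 kcal/mol, 52%. In this step's class the bonds have come within 8 points of the class's median in eight of ten or more of the steps: so much to allow for on a next step of the class; less far the more downhill that next step is.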